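`O=C(Nc1ccccc1F)Nc1ccc2c([c:7]1[O-:4])S(=O)(=O)CC=C2.[CH3:6][Cl:5]`

On the anion, the oxide oxygen O4 sits on ring carbon C7 of a benzene ring. One ring neighbour of C7 carries the urea nitrogen, and the other ring neighbour carries the sulfone sulfur. That sulfur belongs to a six-membered ring fused to the benzene ring, with a methylene group and a carbon-carbon double bond in it. The far end of the urea holds a fluorophenyl group. In the other partner, chloromethane, methyl carbon C6 carries three hydrogens and chlorine Cl5.

The step as drawn is `O=C(Nc1ccccc1F)Nc1ccc2c([c:7]1[O-:4])S(=O)(=O)CC=C2.[CH3:6][Cl:5]>>O=C(Nc1ccccc1F)Nc1ccc2c([c:7]1[O:4][CH3:6])S(=O)(=O)CC=C2.[Cl-:5]`. O4-C6 is the new bond, and C6-Cl5 breaks. The step drawn here, read from left to right, is a displacement of halide from an alkyl halide by an aryloxide.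

The forecaster reasoned that the barrier would depend mostly on how available the charge on O4 was. It argued that the ring and the sulfone would hold that charge back, so that the oxide would be a weak nucleophile. The forecaster thought that moving charge from a large delocalized anion onto a small chloride should be costly. It concluded that the stabilized oxide should put the transition state late. It pictured the carbon-chlorine bond well stretched there and the forming oxygen-carbon bond fairly advanced.

Now the two bonds themselves. The calculation has C6-Cl5 at 1.80 Å at the reactant end of the path and O4-C6 at 1.44 Å at the product end of the path. The saddle point between those structures has 1.87 Å for O4-C6 and 2.40 Å for C6-Cl5 at the transition state. For the forming bond, the forecast of 1.93 Å for O4-C6 proved 0.06 Å too long, which counts as a hit. The forecast of 2.22 Å for C6-Cl5 proved 0.18 Å too short.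

How much bonding does that geometry carry? By bond order is meant the Wiberg bond order from GFN2-xTB, by charge the GFN2-xTB charge, on the potential's geometries. The optimised structure has an O4-C6 bond order of 0.48 at the transition state, a C6-Cl5 bond order of 0.36 and a C7-O4 bond order of 1.23.

How high is the climb? What follows is electronic energy from OrbMol v2 in the gas phase, with each barrier counted from the complex of the two partners, wherever nothing else is named. The neural network potential OrbMol v2 stands in for ωB97M-V/def2-TZVPD throughout; only one starting conformer was followed. The step costs a 23.4 kcal/mol barrier. The blind forecast of 25.0 kcal/mol for the barrier proved 1.6 kcal/mol too high, which counts as a hit.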